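The forecaster could see the structures, the bonds that change, the level and the medium; it could see no number of the calculation. The step before it was `O=C1CC[N+:7](=[CH2:5])[N-:6]1.Fc1c(F)c(F)c([C:3]#[CH:4])c(F)c1F>>O=C1CC[N:7]2[CH2:5][C:3](c3c(F)c(F)c(F)c(F)c3F)=[CH:4][N:6]12`.

The step drawn here, read from left to right, is a 1,3-dipolar cycloaddition of an azomethine imine to an alkyne.

Partner A is `[CH2:5]=[N+:7]1CCC(=O)[N-:6]1`, which bears C5, N6 and N7, and partner B is `[CH:4]#[C:3]c1c(F)c(F)c(F)c(F)c1F`, which bears C3 and C4.

What can be read off the drawing? In partner A, N7 carries the methylene carbon C5 by a double bond and is also bonded to N6. N6 stands in the five-membered ring next to the carbonyl carbon, and two methylene carbons link that carbonyl carbon to N7. The formal charges are plus on N7 and minus on N6. In partner B, C3 bears the pentafluorophenyl ring and C4 is the terminal carbon of the triple bond. Two bonds must form, C5-C3 and N6-C4. C5-N7 drops to a single bond, and C3-C4, drawn triple on the left, is drawn double on the right.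

Where should the new bonds stand at the transition state? The forecaster reasoned that the pentafluorophenyl ring on C3 could stabilize negative charge developing there, so that the nucleophilic N6 would attack C4. It expected C5 to close onto C3 somewhat later. The forecaster pictured both distances as still long, with N6-C4 noticeably the shorter.

How high should the barrier be? The forecaster thought that partner A would be a reactive dipole and that partner B would be activated by its aryl group. It reasoned that the cyclic dipole was locked in the needed geometry, so that little conformational cost would arise. It expected some cost from entropy as the complex tightened and from bending the alkyne out of linearity.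

Early or late? The forecaster reasoned that forming two strong sigma bonds would make the step strongly exergonic. It concluded that this would push the transition state toward the reactant side, so that it would be early.

What does the calculation say of the energy? Energies are given in free energy (low modes after Grimme, 1 M) at ωB97M-V/def2-TZVP//B3LYP-D3(BJ)/def2-SVP in the gas phase and a barrier is counted from the complex of the two partners, unless something else is named. For the step as a whole the computed value is a -47.6 kcal/mol reaction energy at ωB97M-V/def2-TZVP//B3LYP-D3(BJ)/def2-SVP in the gas phase, in free energy (low modes after Grimme, 1 M), between the minima at the two ends of the path. Level after level on the same structures (the saddle point and the minima on both sides, from B3LYP-D3(BJ)/def2-SVP), the barrier in free energy (low modes after Grimme, 1 M) above the complex of the two partners in the gas phase reads 14.5 kcal/mol at B3LYP-D3(BJ)/def2-SVP, 16.9 kcal/mol at B3LYP-D3(BJ)/def2-TZVP, 17.2 kcal/mol at M06-2X/def2-TZVP, 18.1 kcal/mol at ωB97X-D/def2-TZVP and 16.7 kcal/mol at ωB97M-V/def2-TZVP. The blind forecast of 18.0 kcal/mol for the barrier in free energy (low modes after Grimme, 1 M) above the complex of the two partners at ωB97M-V/def2-TZVP//B3LYP-D3(BJ)/def2-SVP in the gas phase was 1.3 kcal/mol too high, which counts as a hit.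

What do the forming bonds look like? The path finishes with C5-C3 at 1.53 Å at the product end of the path and N6-C4 at 1.37 Å. The optimised structure has C5-C3 at 2.31 Å at the transition state. The forecast of 2.45 Å for C5-C3 was 0.14 Å too long, which counts as a hit. The other forming bond comes in with N6-C4 at 2.09 Å. The forecast of 2.15 Å for N6-C4 was 0.06 Å too long, which counts as a hit.

What does it cost to bring the partners to that geometry? The electronic distortion energy of partner A at B3LYP-D3(BJ)/def2-SVP in the gas phase, 10.4 kcal/mol, and that of partner B, 10.9 kcal/mol, are about the same. Set against these stands an electronic interaction energy of -18.0 kcal/mol between the two distorted partners at the transition state at B3LYP-D3(BJ)/def2-SVP in the gas phase.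

Which orbital pair lies closer? The gap from the HOMO of partner A to the LUMO of partner B at B3LYP-D3(BJ)/def2-SVP, 4.4 eV, is smaller than the gap from the HOMO of partner B to the LUMO of partner A at B3LYP-D3(BJ)/def2-SVP, 5.5 eV.

The bond orders are of Wiberg's kind, in the IAO basis and the charges are IAO charges, at B3LYP-D3(BJ)/def2-SVP. Which way has charge moved? Partner A has given up 0.11 e of charge at the transition state, and partner B has taken up 0.11 e of charge at the transition state.

How far have the bonds come? The forming bonds show a C5-C3 bond order of 0.28 at the transition state and an N6-C4 bond order of 0.35. C5-C3 has covered 28% of the way to its product bond order, and N6-C4 has covered 30% of the way to its product bond order. On average the two forming bonds stand at 29% of their change in bond order. The path runs in one stage, and along the path C5-C3 and N6-C4 change together. The blind forecast that the transition state would be early holds: the transition state is early.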